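Picture what the forecaster had on the desk: two drawn molecules, the product, the list of bonds that change, and the question. What was missing? Every number of the calculation. So let us look at the same drawings. Partner A is `[CH:5]#[N+:8][CH2-:7]`, which bears C5, C7 and N8, and partner B is `C/[CH:1]=[CH:9]/Sc1ccccc1`, which bears C1 and C9. The whole step, with labels, is `[CH:5]#[N+:8][CH2-:7].C/[CH:1]=[CH:9]/Sc1ccccc1>>C[C@H:1]1[CH2:7][N:8]=[CH:5][C@@H:9]1Sc1ccccc1`. In the drawing of partner A, N8 stands between the two carbon ends C5 and C7 and bears a formal positive charge, while C7 bears the formal negative one. In partner B, C9 bears the phenylthio group and C1 bears the methyl group. C5-C9 forms and C7-C1 forms, so a ring closes. You can count it in the drawn product: it has five members, four carbons and one nitrogen. The list of changes marks no bond as breaking.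

How did the reasoning go from there? The forecaster pictured both new bonds forming in a single transition state. It reasoned that the cost of the climb would come from bending partner A and from disturbing the alkene of partner B, set against the bonding that develops. The forecaster judged partner A to be a very reactive species, and it expected a large release of energy since two sigma bonds would replace weaker pi bonding. From that the forecaster inferred a low barrier and an early transition state. The forecaster thought both partners were rich in electrons, so it expected the pairing to be less than ideal and the barrier to be somewhat above that of a plain alkene. On the two lengths, the forecaster argued that sulfur could stabilise developing character at C9 and, probably mistakenly, that C5 was the more electrophilic end; in a nitrile ylide like partner A, that carbon is usually the nucleophilic end. In the forecaster's view, C5-C9 should then be the shorter of the two contacts at the saddle point, and C7-C1 was expected to be the longer one, but this runs the sulfur argument backwards, since stabilisation at C9 favours bonding first at C1.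

Now to the calculation, geometry before energy. Where do the two carbon-carbon contacts stand at the saddle point? The optimised structure has C5-C9 measuring 2.43 Å at the transition state. On this contact, the forecast of 2.25 Å for C5-C9 was 0.18 Å too short. Its neighbour comes out with C7-C1 measuring 2.41 Å. The forecast of 2.45 Å for C7-C1 was 0.04 Å too long, which counts as a hit. Set side by side, C5-C9 at the transition state, 2.43 Å, and C7-C1, 2.41 Å, are about the same. For scale, the closed ring shows C5-C9 measuring 1.52 Å at the product end of the path and C7-C1 measuring 1.55 Å.

How far has the bonding come at that point? You need a convention here: the bond orders are of Wiberg's kind, in the IAO basis and the charges are IAO charges, at B3LYP-D3(BJ)/def2-SVP. By that count, C5-C9 has covered 23% of the way to its product bond order at the transition state, and C7-C1 has covered 27% of the way to its product bond order. The calculation also finds that on average the two forming bonds stand at 25% of their change in bond order. As for the position of the saddle point along the way, the blind forecast that the transition state would be early holds: the transition state is early. Two further figures belong to this view of the structure: a synchronicity of 0.93 at the transition state, and the fact that the path runs in one stage. What about charge between the two molecules? Here partner A has given up 0.12 e of charge at the transition state.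

Then the energies, and again a convention comes before any value: what follows is electronic energy at ωB97M-V/def2-TZVP on geometries from B3LYP-D3(BJ)/def2-SVP in the gas phase wherever nothing else is named, with each barrier counted from the complex of the two partners. What lies at the far end of the path? The computed profile ends with a -68.2 kcal/mol reaction energy in electronic energy between the minima at the two ends of the path at ωB97M-V/def2-TZVP//B3LYP-D3(BJ)/def2-SVP in the gas phase. What does it cost to bring each molecule into its shape at the saddle point? In this breakdown, the 11.6 kcal/mol of electronic energy to distort partner A, the 7.0 kcal/mol of electronic energy to distort partner B and the electronic interaction energy of -13.6 kcal/mol between them add up to the barrier of 5.0 kcal/mol in electronic energy above the separated molecules at B3LYP-D3(BJ)/def2-SVP in the gas phase. Does a continuum of acetonitrile change the climb? You find that going from the gas phase to the SMD (solvation model based on density) continuum model of acetonitrile at B3LYP-D3(BJ)/def2-SVP, in electronic energy, raises the barrier, counted from the separated molecules, by 1.1 kcal/mol. That leaves the height that was asked for, counted from the complex. The climb comes out as a barrier in electronic energy above the complex of the two partners at ωB97M-V/def2-TZVP//B3LYP-D3(BJ)/def2-SVP in the gas phase that comes to 13.6 kcal/mol. Against that value, the blind forecast of 12.0 kcal/mol for the barrier in electronic energy above the complex of the two partners at ωB97M-V/def2-TZVP//B3LYP-D3(BJ)/def2-SVP in the gas phase was 1.6 kcal/mol too low, which counts as a hit.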